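`CS/[CH:3]=[CH:8]/[CH:4]=[CH2:6].COC(=O)[CH:1]=[CH2:5]`

The question is how the barrier of one cycloaddition answers to a change of the group on C3 of the diene, and which other computed quantity changes with it from member to member.

As drawn, C3 stands at one end of the diene and bears the group that varies, while C8, C4 and C6 carry hydrogens only. On the other partner, `[CH2:5]=[CH:1]C(=O)OC`, C1 bears the ester group and C5 is a bare methylene end. The methylthio member is written `CS/[CH:3]=[CH:8]/[CH:4]=[CH2:6].COC(=O)[CH:1]=[CH2:5]>>COC(=O)[C@H:1]1[C@H:3](SC)[CH:8]=[CH:4][CH2:6][CH2:5]1`, and the other three differ from it in the group on C3 alone. Two new bonds form, C6-C5 and C3-C1. C4-C8 rises to a double bond, while C6-C4, C8-C3 and C5-C1 drop to single bonds. C1, C3, C8, C4, C6 and C5 make up the ring of six atoms at the transition state of every member.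

The dienes are `[CH2:6]=[CH:4]/[CH:8]=[CH:3]/SC` for methylthio, `[CH2:6]=[CH:4]/[CH:8]=[CH:3]/Cl` for chloro, `[CH2:6]=[CH:4]/[CH:8]=[CH:3]/C` for methyl and `[CH2:6]=[CH:4]/[CH:8]=[CH:3]/OC(C)=O` for acetoxy. The atom bonded to C3 sorts them. In the methylthio member it is sulfur and in the acetoxy member oxygen, each leading on to a further carbon. In the chloro member it is a single chlorine atom, and in the methyl member a carbon with hydrogens alone. Each group therefore sits directly on an atom of the new bond C3-C1, whose other atom bears the ester group.

The forecaster reasoned that the barrier would fall as the diene became a better electron donor toward the electron-poor partner. It thought that the sulfur lone pair of the methylthio group would push hardest into the diene and give the lowest barrier. The acetoxy group should come second, since its oxygen lone pair would still donate more than a simple alkyl group. The methyl group should come third as a weak donor with no lone pair. The forecaster expected that the chloro group would give the highest barrier, since it would withdraw inductively and leave the diene electron-poor.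

The level is ωB97M-V/def2-TZVP//B3LYP-D3(BJ)/def2-SVP in the gas phase and the energies are given in electronic energy, unless something else is named; a barrier is counted from the separated molecules. The blind forecast that the barriers would rise in the order the methylthio member, the acetoxy member, the methyl member and the chloro member does not hold: in rising order of the barrier in electronic energy above the separated molecules at ωB97M-V/def2-TZVP//B3LYP-D3(BJ)/def2-SVP in the gas phase: the acetoxy member, 14.3 kcal/mol; the methylthio member, 15.4 kcal/mol; the methyl member, 16.5 kcal/mol, and the chloro member, 16.9 kcal/mol, about the same. The four members span a range of 2.6 kcal/mol between the lowest and the highest value of the barrier in electronic energy above the separated molecules at ωB97M-V/def2-TZVP//B3LYP-D3(BJ)/def2-SVP in the gas phase in the series. Next to it stands a range of 3.2 kcal/mol between the lowest and the highest value of the barrier in electronic energy above the separated molecules at B3LYP-D3(BJ)/def2-SVP in the gas phase in the series.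

The first quantity to set beside the barriers is the reaction energy. In rising order of the reaction energy in electronic energy between the separate, relaxed molecules of the two sides at ωB97M-V/def2-TZVP//B3LYP-D3(BJ)/def2-SVP in the gas phase: the acetoxy member, -47.5 kcal/mol, and the chloro member, -47.5 kcal/mol, about the same; the methylthio member, -46.2 kcal/mol, and the methyl member, -45.5 kcal/mol, about the same. Does the reaction energy go along with the barrier here? Among the four members, in two of the three pairs that differ in both, the lower barrier in electronic energy above the separated molecules at ωB97M-V/def2-TZVP//B3LYP-D3(BJ)/def2-SVP in the gas phase goes with the lower reaction energy between the separate, relaxed molecules of the two sides, in the other one with the higher: the two do not go one way together; in two further pairs the barrier differs though the reaction energy does not.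

The transition state itself comes next. The charges are IAO charges and the bond orders are of Wiberg's kind, in the IAO basis, at B3LYP-D3(BJ)/def2-SVP. The transition state is early in all four members. As for the progress of the forming bonds, on average the two forming bonds stand at 34% of their change in bond order at the transition state of the acetoxy member, and on average the two forming bonds stand at 35% of their change in bond order at the transition state of the methyl member. Turning to the other two members, on average the two forming bonds stand at 35% of their change in bond order at the transition state of the chloro member, and on average the two forming bonds stand at 35% of their change in bond order at the transition state of the methylthio member.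

Each member also has its own balance between the two new bonds. C6-C5 is further along than C3-C1 at the transition state of the methyl member, and C6-C5 is further along than C3-C1 at the transition state of the acetoxy member. In the same way, at the transition state of the chloro member, C6-C5 is further along than C3-C1, and at the transition state of the methylthio member, C3-C1 is less advanced than C6-C5. How evenly do the two bonds change? In rising order of the synchronicity at the transition state: the methylthio member, 0.60; the methyl member, 0.70, and the acetoxy member, 0.71, and the chloro member, 0.72, about the same.

The group sits on C3, and the charge there is the next quantity. In rising order of the charge on C3 at the transition state: the methylthio member, -0.23 e; the chloro member, -0.13 e; the methyl member, -0.08 e; the acetoxy member, 0.08 e. Does the charge on C3 go along with the barrier here? Among the four members, in three of the five pairs that differ in both, the lower barrier in electronic energy above the separated molecules at ωB97M-V/def2-TZVP//B3LYP-D3(BJ)/def2-SVP in the gas phase goes with the more positive charge on C3 at the transition state, in the other two with the more negative: the two do not go one way together.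

C1 is the next atom to look at. The calculation places -0.20 e on C1 at the transition state of the chloro member, beside -0.23 e on C1 at the transition state of the methylthio member. The remaining two members have -0.22 e on C1 at the transition state of the methyl member and -0.22 e on C1 at the transition state of the acetoxy member.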